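`C[C:9]([CH3:4])=[CH:6]/[CH:8]=[N:2]/C1CC1>>C[C:9](=[CH2:4])/[CH:6]=[CH:8]\[NH:2]C1CC1`

`C[C:9]([CH3:4])=[CH:6]/[CH:8]=[N:2]/c1ccc([N+](=O)[O-])cc1>>C[C:9](=[CH2:4])/[CH:6]=[CH:8]\[NH:2]c1ccc([N+](=O)[O-])cc1`

The two reactions shown share their class: either one, taken from left to right as drawn, is a [1,5] sigmatropic shift of hydrogen from a methyl group, cis to the imine carbon and facing the lone pair of nitrogen, to the nitrogen of a 1-azadiene, giving a dienamine.

The cyclopropyl member and the 4-nitrophenyl member share one chain of atoms, C4, C9, C6, C8 and N2, and the hydrogen H4. On the left-hand side of each stands the azadiene. There C9 carries two methyl groups, and one of them is C4, with H4 among its hydrogens. C9 is double-bonded to C6, C6 is singly bonded to C8, and C8 is double-bonded to N2. On the right-hand side of each stands the dienamine, with the former H4 on N2. The bond H4-N2 forms and H4-C4 breaks. C4-C9 rises to a double bond, and so does C6-C8. C9-C6 drops to a single bond, and so does C8-N2.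

The one group that changes is the group on N2. In the cyclopropyl member it is a three-membered carbon ring, joined to N2 through one ring carbon. In the 4-nitrophenyl member it is a benzene ring, joined to N2 through one ring carbon, with the nitro group on the ring carbon opposite. On both sides of each reaction the group stands directly on N2, one of the atoms whose bonds change. The nitro group stands away from those atoms, at the opposite end of the benzene ring.

Two reaction energies within 1.0 kcal/mol of each other are too close to call; otherwise the more negative one is named as the lower; at neither level is a structure relaxed again: reactants and products stand as optimised at B3LYP-D3(BJ)/def2-SVP; only the level changes; the reaction energies stay electronic and in the gas phase; either member's reaction energy is a difference between the reactant and the product, each at its lowest located minimum: right-hand side less left-hand side.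

Taken at B3LYP-D3(BJ)/def2-SVP, the reaction energy is 6.0 kcal/mol in the cyclopropyl member's case and 0.6 kcal/mol in the 4-nitrophenyl member's: a difference of 5.4 kcal/mol, and the 4-nitrophenyl member lies lower.

The cyclopropyl member's reaction energy at B3LYP-D3(BJ)/def2-TZVP amounts to 6.5 kcal/mol, the 4-nitrophenyl member's to 0.8 kcal/mol: a difference of 5.7 kcal/mol, and the 4-nitrophenyl member lies lower.

The difference, the 4-nitrophenyl member's reaction energy less the cyclopropyl member's, is what a formal exchange would cost or give: the 4-nitrophenyl member's reaction forwards together with the cyclopropyl member's backwards.

On going from B3LYP-D3(BJ)/def2-SVP to B3LYP-D3(BJ)/def2-TZVP the reaction energy of the cyclopropyl member shifts by +0.5 kcal/mol, the one of the 4-nitrophenyl member by +0.2 kcal/mol; that takes the difference from -5.4 kcal/mol to -5.7 kcal/mol: a change of 0.3 kcal/mol.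

Within the class (57 counted pairs from 46 reactions), signs aside, the median is 0.3 kcal/mol for a reaction energy's shift and 0.2 kcal/mol for a difference's change, and 0.8 kcal/mol bounds the change in eight pairs out of ten; a lower member is named at B3LYP-D3(BJ)/def2-SVP in 50 pairs; at B3LYP-D3(BJ)/def2-TZVP that member stays lower in 46, gives way in none, and the call is too close in 4; that count includes this pair.

Looking ahead to the next pair of this class, the difference at B3LYP-D3(BJ)/def2-SVP is kept as the estimate at B3LYP-D3(BJ)/def2-TZVP, with 0.8 kcal/mol either way covering eight cases out of ten; the ranking is kept in 46 of 50 ranked pairs; one reaction energy alone shifts by 0.3 kcal/mol in the median, more than the 0.2 kcal/mol of a difference but short of double; the counts compare one setting with the other and give no verdict on either level.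

Carried over unchanged, this pair's difference would be off by 0.3 kcal/mol, within the 0.8 kcal/mol allowed; the 4-nitrophenyl member stays the lower member, at B3LYP-D3(BJ)/def2-SVP and at B3LYP-D3(BJ)/def2-TZVP.

How often such an estimate holds was counted on some computed cases of the class; for further cases it may hold less often.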